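How high is the barrier in this step, and what does its transition state look like?

Let us start with what a forecaster could see before any calculation: the structures, the two bonds that break, and the level and medium to be used. It could see no number of the calculation, neither an energy nor a length. So read the drawing with me, just as it stood in front of the forecaster: `O=[S:4]1(=O)[CH2:9][CH:8]=[CH:2][C:1](c2cccnc2)=[CH:10][CH2:6]1>>O=[S:4]=O.c1cncc(/[C:1](=[CH:2]/[CH:8]=[CH2:9])[CH:10]=[CH2:6])c1`

As drawn, from left to right, this step is a cheletropic loss of sulfur dioxide from a 2,7-dihydrothiepine 1,1-dioxide to a hexa-1,3,5-triene whose middle double bond is cis along the chain.

The reactant holds a seven-membered ring. Sulfur S4 carries two oxygens and is bonded to the methylene carbons C9 and C6. Between those two carbons the ring runs through C8, C2, C1 and C10, with one double bond at C8-C2 and another at C1-C10. The pyridyl group stands on C1. On the right of the arrow, C9-S4 and C6-S4 break, and sulfur dioxide stands apart from an open carbon chain. In that chain C9-C8 rises to a double bond, C2-C1 rises to a double bond and C10-C6 rises to a double bond, while C8-C2 and C1-C10 each drop to a single bond.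

Now follow the reasoning from those structures. The forecaster reasoned that sulfur dioxide would leave as a single fragment, with both carbon-sulfur bonds breaking in one event. It reasoned that the release of that stable molecule and the extended conjugation of the open-chain triene would drive the step. The forecaster concluded that the flexible ring and the well stabilised triene should ease the climb. It expected a single transition state with both bonds stretched but unbroken. The forecaster argued that the two carbon-sulfur bonds should differ slightly. It reasoned that the C6 side should gain extra delocalization into the pyridyl group through C10 and C1. That should leave C6-S4 a little longer at the transition state, and C9-S4 was expected to be a little shorter. The forecaster concluded that the transition state should sit central along the path, with both bonds stretched and sulfur dioxide still clearly held.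

Now to the calculation, and to the geometry before anything else. The optimised reactant has C9-S4 measuring 1.85 Å at the reactant end of the path and C6-S4 measuring 1.85 Å. The saddle point has a single imaginary frequency of 243i cm-1, and on one side of the sulfur it shows C9-S4 measuring 2.25 Å at the transition state. The forecast of 2.35 Å for C9-S4 came out 0.10 Å too long, which counts as a hit. On the other side of the sulfur stands C6-S4 measuring 2.53 Å. The forecast of 2.45 Å for C6-S4 came out 0.08 Å too short, which counts as a hit.

How high is the climb to that structure? Barriers are counted from the minimum at the reactant end of the path; unless something else is named they are given in electronic energy, in the gas phase, at ωB97M-V/def2-TZVP//B3LYP-D3(BJ)/def2-SVP. For this step the calculation gives a barrier in electronic energy above the minimum at the reactant end of the path at ωB97M-V/def2-TZVP//B3LYP-D3(BJ)/def2-SVP in the gas phase that comes to 37.3 kcal/mol. The blind forecast of 28.0 kcal/mol for the barrier in electronic energy above the minimum at the reactant end of the path at ωB97M-V/def2-TZVP//B3LYP-D3(BJ)/def2-SVP in the gas phase came out 9.3 kcal/mol too low. The step as a whole comes with a reaction energy of 23.7 kcal/mol in electronic energy between the minima at the two ends of the path at ωB97M-V/def2-TZVP//B3LYP-D3(BJ)/def2-SVP in the gas phase.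

Let us go back to the saddle point and look at the motion that carries the structure over it. C9-S4 makes up 64% of the stretching of the two breaking bonds in the imaginary mode, and C6-S4 makes up 36% of the stretching of the two breaking bonds in the imaginary mode.

That leaves the question of how far the bonds have come, and for this we need a measure. Here the bond orders are of Wiberg's kind, in the IAO basis and the charges are IAO charges, at B3LYP-D3(BJ)/def2-SVP. The two breaking bonds show a C9-S4 bond order of 0.33 at the transition state and a C6-S4 bond order of 0.19. In the carbon chain, bonds drawn single in the reactant show a C9-C8 bond order of 1.44, a C2-C1 bond order of 1.43 and a C10-C6 bond order of 1.61. Bonds drawn double in the reactant show a C8-C2 bond order of 1.38 and a C1-C10 bond order of 1.25.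

The charges on the sulfur make a useful pair: the calculation has 1.90 e on S4 at the reactant end of the path and 1.47 e on S4 at the transition state. For the first methylene carbon, the pair is -0.44 e on C9 at the reactant end of the path and -0.34 e on C9 at the transition state. For the second, it is -0.44 e on C6 at the reactant end of the path and -0.29 e on C6 at the transition state.

Now put the two breaking bonds on one scale. C9-S4 stands at 57% of its change in bond order, and C6-S4 stands at 74% of its change in bond order. At the transition state, C6-S4 is further along than C9-S4. On average the two breaking bonds stand at 66% of their change in bond order at the transition state. The calculation also reports a synchronicity of 0.87 at the transition state. Along the path the bonds change in one stage. The blind forecast that the transition state would be central does not hold: the transition state is late.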